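A: In `CC(C)(C)[C:3](=[O:5])[CH-:1][N+:4]#[C:8]C#N` a tert-butyl group sits on the carbonyl carbon C3, and a cyano group sits on C8. C1 carries one hydrogen and the formal negative charge. It stands between C3 and N4, and N4 carries the formal positive charge and a triple bond to C8.

B: And the other side of the arrow?

A: The step as drawn is `CC(C)(C)[C:3](=[O:5])[CH-:1][N+:4]#[C:8]C#N>>CC(C)(C)[c:3]1[o:5][c:8](C#N)[n:4][cH:1]1`. The step drawn here, read from left to right, is a ring closure of a C-acyl nitrile ylide to an oxazole.

B: Which bonds have to change?

A: One bond forms, C8-O5, and no bond is drawn as breaking. The product holds a five-membered ring. Around the new bond, C3-O5 drops to a single bond and C1-C3 gains double-bond character, while C8-N4 goes from triple to double.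

B: O5 has to reach C8 across the chain through C3, C1 and N4. How far apart are the two atoms at the saddle point?

A: The optimised structure has C8-O5 measuring 2.59 Å at the transition state, against C8-O5 measuring 1.36 Å at the product end of the path. For the bonding, charges are IAO charges and bond orders are Wiberg bond orders in the IAO basis, at B3LYP-D3(BJ)/def2-SVP.

B: How far has C8-O5 come at that point?

A: C8-O5 has made 8% of its change in bond order at the transition state. The transition state is early.

B: And the three bonds that change their order?

A: That structure has C3-O5 with a bond order of 1.71 at the transition state, C1-C3 with a bond order of 1.12 and C8-N4 with a bond order of 2.09.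

B: Does charge move on the two atoms that are joining?

A: O5 carries -0.44 e on O5 at the reactant end of the path and -0.44 e on O5 at the transition state. C8 carries 0.09 e on C8 at the reactant end of the path and 0.12 e on C8 at the transition state.

B: Is this structure a true saddle point?

A: Its vibrations include a single imaginary frequency of 88i cm-1.

B: How high is the climb to it?

A: Unless something else is named, an energy here is an electronic energy at ωB97M-V/def2-TZVP on geometries from B3LYP-D3(BJ)/def2-SVP in the gas phase and a barrier is counted from the minimum at the reactant end of the path. The calculation gives a 1.0 kcal/mol barrier at ωB97M-V/def2-TZVP//B3LYP-D3(BJ)/def2-SVP in the gas phase, in electronic energy, above the minimum at the reactant end of the path.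

B: And where does the step end?

A: The path ends with a -53.2 kcal/mol reaction energy at ωB97M-V/def2-TZVP//B3LYP-D3(BJ)/def2-SVP in the gas phase, in electronic energy, between the minima at the two ends of the path.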